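The two reactions are the isopropoxy member, `CC(C)O[C:9](=[O:5])[CH:8]=[C:6]=[O:7].C[C:3](CC(F)F)=[O:1]>>CC(C)O[C:9]1=[CH:8][C:6](=[O:7])[O:1][C@:3](C)(CC(F)F)[O:5]1`, and the phenyl member, `c1ccc([C:9]([CH:8]=[C:6]=[O:7])=[O:5])cc1.C[C:3](CC(F)F)=[O:1]>>C[C@:3]1(CC(F)F)[O:5][C:9](c2ccccc2)=[CH:8][C:6](=[O:7])[O:1]1`. The pair shown is made of two reactions of a single class: each time, from left to right as drawn, a [4+2] cycloaddition of an alpha-oxoketene with a carbonyl compound to a 1,3-dioxin-4-one.

Both members start from the same ketone, `C[C:3](CC(F)F)=[O:1]`, whose carbonyl carbon C3 carries a methyl group and a difluoroethyl chain and whose carbonyl oxygen is O1. Its partner on the left-hand side is an alpha-oxoketene with the chain O5, C9, C8, C6, O7: `CC(C)O[C:9](=[O:5])[CH:8]=[C:6]=[O:7]` in the isopropoxy member and `c1ccc([C:9]([CH:8]=[C:6]=[O:7])=[O:5])cc1` in the phenyl member. The right-hand side of each reaction is one molecule with a six-membered ring, `CC(C)O[C:9]1=[CH:8][C:6](=[O:7])[O:1][C@:3](C)(CC(F)F)[O:5]1` in the isopropoxy member and `C[C@@:3]1(CC(F)F)[O:1][C:6](=[O:7])[CH:8]=[C:9](c2ccccc2)[O:5]1` in the phenyl member. Its ring atoms, in sequence, are O1, C3, O5, C9, C8 and C6. In both members, O5-C3 and C6-O1 are new bonds on the right-hand side. No pair of bonded atoms is separated there. C3-O1, O5-C9 and C8-C6 each drops to a single bond, and C9-C8 rises to a double bond. The group that is changed is the substituent on C9: an isopropoxy group, joined through its oxygen, in the isopropoxy member, and a phenyl group, joined through a ring carbon, in the phenyl member. It stands directly on an atom whose bonds change, on both sides: on the left on the carbonyl carbon that holds O5, on the right on the ring carbon between O5 and C8. C9 takes part in neither new bond; it is next to O5, an end of O5-C3.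

A difference of 1.0 kcal/mol or less is too close to call; above that, the lower reaction energy is the more negative or less positive one; at neither level is a structure relaxed again: reactants and products stand as optimised at B3LYP-D3(BJ)/def2-SVP; only the level changes; the reaction energies stay electronic and in the gas phase; a reaction energy is, for both members, the difference between the separate, relaxed molecules of the two sides, left-hand side subtracted from right-hand side. The isopropoxy member has a reaction energy of -19.6 kcal/mol at B3LYP-D3(BJ)/def2-SVP, the phenyl member one of -31.7 kcal/mol, so that the phenyl member lies 12.1 kcal/mol lower. Taken at B3LYP-D3(BJ)/def2-TZVP, the reaction energy is -10.5 kcal/mol in the isopropoxy member's case and -23.2 kcal/mol in the phenyl member's; the phenyl member's reaction energy is the lower of the two, by 12.7 kcal/mol. Subtracting the isopropoxy member's reaction energy from the phenyl member's gives the energy of a formal exchange: the phenyl member's reaction forwards, the isopropoxy member's backwards. From B3LYP-D3(BJ)/def2-SVP to B3LYP-D3(BJ)/def2-TZVP, +9.1 kcal/mol is the shift of the isopropoxy member's reaction energy and +8.5 kcal/mol that of the phenyl member's: the difference goes from -12.1 kcal/mol to -12.7 kcal/mol, a change of 0.6 kcal/mol. From 470 reactions of this class 828 pairs were formed and counted: this change of level shifts a reaction energy by 7.5 kcal/mol and the difference within a pair by 0.5 kcal/mol, median sizes; in eight pairs out of ten the difference changes by at most 1.0 kcal/mol; of 555 pairs with a lower member at B3LYP-D3(BJ)/def2-SVP, that member is still the lower at B3LYP-D3(BJ)/def2-TZVP in 506, the other one in none, and the call is too close in 49; the pairs counted for the class include this pair. Given a further pair from this class, carry the difference at B3LYP-D3(BJ)/def2-SVP over unchanged; eight times out of ten the difference at B3LYP-D3(BJ)/def2-TZVP lies within 1.0 kcal/mol of that; the ranking is kept in 506 of 555 ranked pairs; one reaction energy alone shifts by 7.5 kcal/mol in the median, at least double the 0.5 kcal/mol of a difference; agreement between the two settings is counted; the accuracy of either level is a separate matter. For this pair the rule is off by 0.6 kcal/mol, a miss within the 1.0 kcal/mol that covers eight pairs in ten; at B3LYP-D3(BJ)/def2-SVP as at B3LYP-D3(BJ)/def2-TZVP, the lower reaction energy belongs to the phenyl member.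

How often such an estimate holds was counted on some computed cases of the class; for further cases it may hold less often.

The reaction energies are better taken from ωB97M-V/def2-TZVP, which on the same geometries gives -16.8 kcal/mol for the isopropoxy member and -29.1 kcal/mol for the phenyl member.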